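`C[OH:1].[H]/N=[CH:9]/[C:5](=C)C`

Four bonds have to be made or broken, H1-C9, O1-C5, O1-H1 and C5-C9, in the reaction `C[OH:1].[H]/N=[CH:9]/[C:5](=C)C>>C=[C:5](C)[O:1]C.N=[CH2:9]`. This step is classed by the bonds that change in it: a carbon-hydrogen bond forms, a carbon-oxygen bond forms, a carbon-carbon bond breaks and a hydrogen-oxygen bond breaks; the other members are steps that start from two molecules, taken from a public data set and computed anew, that share this pattern. Of a structure only the changing bonds, and which of them have an atom in common, decide on membership; 10 non-hydrogen atoms is the largest member's size. Methanol, `C[OH:1]`, brings O1, which carries a methyl group and H1. The other molecule, `[H]/N=[CH:9]/[C:5](=C)C`, is an imine whose nitrogen carries one hydrogen. Its C9 is the imine carbon, double-bonded to that nitrogen, with one hydrogen of its own and a single bond to C5. C5 carries a methyl group and a double bond to a methylene end. Both molecules are neutral as drawn, and so are both products. O1-H1 breaks on the methanol side, and C5-C9 breaks on the imine side, which cuts the second molecule in two. At the saddle point the reacting atoms O1, H1, C9 and C5 form a ring of four atoms. The new O1-C5 bond gives the enol ether `C=[C:5](C)[O:1]C`, where C5 now bears a methoxy group in place of the imine carbon. The new H1-C9 bond gives `[CH2:9]=N`, where C9 now bears two hydrogens and its nitrogen. One level throughout, B3LYP-D3(BJ)/def2-SVP, gas phase, geometries and harmonic frequencies included; in this class two molecules meet at the saddle point; each barrier is taken from the separated molecules. The zero-point energy is the vibrational energy left at absolute zero; the saddle point's share less the starting point's is added to the electronic barrier. This step's barrier goes from 88.8 kcal/mol in electronic energy to 85.1 kcal/mol with zero-point energy: by -3.7 kcal/mol. 66 steps counted for the class: a median correction of -3.2 kcal/mol, four in five between -4.1 kcal/mol and -1.3 kcal/mol; this step's correction lies inside that range. Taking 3.2 kcal/mol off the electronic barrier of each of these steps gave the one with zero-point energy to within 1.9 kcal/mol in at least four cases in five: the margin to keep. On this step the rule predicts 85.6 kcal/mol, the calculation finds 85.1 kcal/mol, 0.5 kcal/mol away, inside the margin. This step's electronic barrier is better taken from ωB97M-V/def2-TZVP, which on the same geometries gives 97.7 kcal/mol.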